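Bonds to track in `CC(=O)Oc1ccccc1-[n:6]1[n:3][n:8][c:5](C)[n:1]1>>CC(=O)Oc1ccccc1[N-:6][N+:1]#[C:5]C.[N:3]#[N:8]`: C5-N8 and N6-N3 break, and no bond between separate atoms is drawn forming.

The step drawn here, read from left to right, is a loss of dinitrogen from a 2-substituted tetrazole to a nitrile imine.

The reactant `CC(=O)Oc1ccccc1-[n:6]1[n:3][n:8][c:5](C)[n:1]1` is built on a five-membered ring of four nitrogens and one carbon, with no formal charges drawn. Going round that ring, the atoms stand in the order N6, N3, N8, C5, N1 and back to N6. Two of the ring atoms carry substituents. N6 bears a benzene ring, and the carbon of that benzene ring next to the point of attachment carries an acetoxy group, through its ester oxygen. C5 bears a methyl group. N3, N8 and N1 carry no substituent at all.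

Cutting C5-N8 and N6-N3 opens the five-membered ring at two places and splits it into two fragments: N3 with N8, and N6 with N1 and C5. The two-atom fragment is `[N:3]#[N:8]`, drawn with a triple bond between N3 and N8. The three-atom fragment stays attached to the benzene ring and makes up `C[C:5]#[N+:1][N-:6]c1ccccc1OC(C)=O`, an open chain in which N6 links to N1 and N1 links to C5. In that chain C5-N1 is drawn as a triple bond, N1 has a formal positive charge and N6 has a formal negative charge.

Every barrier here is an electronic energy at B3LYP-D3(BJ)/def2-SVP; every barrier is taken from the reactant at its lowest located minimum; a solvent model enters by single points alone, on the geometries optimised in the gas phase.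

This step has a barrier of 37.2 kcal/mol in a conductor-like polarizable continuum model of acetonitrile and one of 38.6 kcal/mol in the SMD (solvation model based on density) continuum model of acetonitrile, a shift of +1.4 kcal/mol with the change of model.

Taking the 274 counted steps of the class together, a median shift of +1.1 kcal/mol is found, and a span of +0.7 kcal/mol to +1.3 kcal/mol for eight of ten; this step belongs to those counted and lies above that span.

If a further step of this class is in question, the barrier in the SMD model of acetonitrile is estimated as the one in the conductor-like model of acetonitrile plus 1.1 kcal/mol; the margin that goes with the estimate is 0.4 kcal/mol (so far does the span reach from its median); the margin is on the shift alone, not on how true either model is.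

This step's barrier by the rule is 37.2 kcal/mol plus 1.1 kcal/mol, which is 38.3 kcal/mol, while the SMD model of acetonitrile gives 38.6 kcal/mol, and that leaves 0.3 kcal/mol, inside the margin; the barrier in the conductor-like model of acetonitrile, left as it is, lies 1.4 kcal/mol from the value computed in the SMD model of acetonitrile; the margin goes by the span's longer side, so a step past the end that lies nearer the median may still be inside it.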